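In `CC(C)[NH:7][CH:8]=O>>CC(C)[N:7]=[C:8]=O.[H][H]`, H7-H8 forms, C8-H8 breaks and N7-H7 breaks. What changes in this step is this: a hydrogen-hydrogen bond forms, a carbon-hydrogen bond breaks, a hydrogen-nitrogen bond breaks and a carbon-nitrogen single bond becomes a double bond; the class of this step holds steps that start from one molecule, taken from two public data sets and computed anew, that share one pattern of such changes with it. Membership goes by the changing bonds and by which of them share an atom, not by what else the molecule bears; the largest member has 8 non-hydrogen atoms. The starting material is the formamide of isopropylamine, one neutral open-chain molecule with no charge drawn on any atom. N7 carries three partners: the hydrogen H7, the formyl carbon C8 and an isopropyl group, which is a carbon bearing two methyl groups. C8 carries three partners as well: N7, the hydrogen H8 and a doubly bonded oxygen. The two hydrogens that have to meet stand on neighbouring atoms, H7 on N7 and H8 on C8. The drawing has one molecule on the left and no reagent, base or catalyst beside it, and every atom of the products comes from that one molecule. At the saddle point the reacting atoms H7, H8, C8 and N7 form a ring of four atoms. Two products stand on the right. One is molecular hydrogen, made of H7 and H8 alone. The other is isopropyl isocyanate, where N7-C8 rises to a double bond: N7 now bears only the isopropyl group and C8, and C8 bears only N7 and its oxygen, with a double bond to each. The two barriers told here count from the minimum at the reactant end of the path; in this class one molecule passes through the saddle point; all at B3LYP-D3(BJ)/def2-SVP, geometries and harmonic frequencies too, as an ideal gas at 298.15 K and 1 atm. To reach a free energy of activation the electronic barrier is corrected for zero-point energy, for thermal enthalpy and, through minus the temperature times its change, for entropy. This step has an electronic barrier of 81.7 kcal/mol; in free energy it stands at 74.8 kcal/mol: a correction of -6.9 kcal/mol. Taken alone the entropy term amounts to -0.2 kcal/mol; with one molecule, translation is kept and rotation nearly so, and what changes is vibration. 50 steps counted for the class: a median correction of -7.0 kcal/mol, four in five between -8.6 kcal/mol and -6.2 kcal/mol; this step's correction lies inside that range. With only the electronic barrier of a further step in hand: take off 7.0 kcal/mol, keep 1.6 kcal/mol as margin; at least four of five counted steps lay inside. 81.7 kcal/mol less 7.0 kcal/mol leaves 74.7 kcal/mol; computed: 74.8 kcal/mol; the gap, 0.1 kcal/mol, lies inside the margin.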